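In the reactant `[H]/N=C(/C)[C:5]([OH:7])([CH:2]=[O:9])[CH3:1]` the carbinol carbon C5 carries four different neighbours: the hydroxyl oxygen O7 with its hydrogen H7, the methyl carbon C1, the aldehyde carbon C2 with its oxygen O9, and the carbon of an imine group that takes no part in the bond changes. In the product `[H]/N=C(/C)[C:5](=[O:7])[CH:2]([OH:9])[CH3:1]` the methyl group stands on C2, the former H7 stands on O9, and C5 is a ketone carbon next to the imine. Reading the two structures against each other gives the list of changes. C2-C1 forms and O9-H7 forms. C1-C5 breaks and O7-H7 breaks. C5-O7 rises to a double bond, and C2-O9 drops to a single bond. The reacting atoms close a ring of six atoms at the transition state.

A forecaster who saw only the structures reasoned that the cost would lie mainly in moving the methyl group. It argued that an alkyl group has neither a lone pair nor a pi system with which to bridge two carbons. The forecaster thought that the proton relay in a neutral molecule would lend O7 only partial alkoxide character to push the migration. It expected the imine substituent to help somewhat by stabilising the developing carbonyl at C5, and it guessed the height of the barrier from that. On the sequence, the forecaster reasoned that loosening of the methyl carbon from C5 should create the basicity at O9. It expected the heavy atoms to move first, with the proton transfer completing in a second stage on the product side of the saddle. The forecaster judged that a stretched breaking bond and an untransferred proton should average to a central transition state.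

Two conventions are needed to follow the computed path. On the energies, energies are given in electronic energy at B3LYP-D3(BJ)/def2-SVP in the gas phase, unless something else is named, and a barrier is counted from the minimum at the reactant end of the path. On the bonds, by bond order is meant the Wiberg bond order in the IAO basis, by charge the IAO charge.

The place to look on the reactant side is the methyl carbon between its two partners, and H7 between its two oxygens: 24% into the stretch of the path in which the bonds change, the electronic energy at B3LYP-D3(BJ)/def2-SVP in the gas phase stands at 32.0 kcal/mol above the minimum at the reactant end of the path; C2-C1 is 2.16 Å long (bond order 0.15), O9-H7 is 1.83 Å long (0.09), C1-C5 is 1.89 Å long (0.69), O7-H7 is 0.99 Å long (0.77).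

Where does the top of the path lie? In the calculation the transition state lies at 60% of the stretch of the path in which the bonds change. The path's own level gives a 45.1 kcal/mol barrier in electronic energy above the minimum at the reactant end of the path at B3LYP-D3(BJ)/def2-SVP in the gas phase. A single-point energy on the same geometries yields a 48.3 kcal/mol barrier in electronic energy above the minimum at the reactant end of the path at ωB97M-V/def2-TZVP//B3LYP-D3(BJ)/def2-SVP in the gas phase. On the height, the blind forecast of 38.0 kcal/mol for the barrier in electronic energy above the minimum at the reactant end of the path at B3LYP-D3(BJ)/def2-SVP in the gas phase was 7.1 kcal/mol too low. The blind forecast that the transition state would be central holds: judged by how far the bond changes have come, the transition state is central.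

Which of the changes has gone how far at the saddle point? For the carbon skeleton against the proton, at the transition state, C1-C5 is further along than O7-H7, and at the transition state, O7-H7 and O9-H7 are about equally far along. The midpoints of the individual changes locate them along the path: C1-C5 reaches half of its change at 45% of the stretch of the path in which the bonds change, whereas O9-H7 reaches half of its change at 71% of that stretch. As to the sequence, the blind forecast that C1-C5 would change before O9-H7 along the path holds: along the path C1-C5 changes before O9-H7. The two bonds to H7 can be asked about as a pair, and along the path O7-H7 and O9-H7 change together. Concerning the form of the path as a whole, the blind forecast that the path would run in two stages does not hold: the path has a single stage.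

What remains is to see where the methyl carbon and H7 stand at the product end of the stretch: 99% into the stretch of the path in which the bonds change, the electronic energy at B3LYP-D3(BJ)/def2-SVP in the gas phase stands at 9.4 kcal/mol above the minimum at the reactant end of the path; C2-C1 is 1.63 Å long (bond order 0.90), O9-H7 is 0.97 Å long (0.78), C1-C5 is 2.25 Å long (0.06), O7-H7 is 1.76 Å long (0.09).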